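`Cl/[CH:3]=[CH:1]/[CH:5]=[CH2:7].COC(=O)[CH:6]=[CH2:2]`

What has to be known about this reaction, and in what order? One position varies, C3, and six groups are tried on it: chloro, cyano, methyl, methoxy, methylthio and acetoxy. Each stands at one end of a diene, and the partner throughout is `C=CC(=O)OC`, an alkene that bears an ester group. The chloro member can serve as the model: `Cl/[CH:3]=[CH:1]/[CH:5]=[CH2:7].COC(=O)[CH:6]=[CH2:2]>>COC(=O)[C@@H:6]1[C@H:3](Cl)[CH:1]=[CH:5][CH2:7][CH2:2]1`.

Which bonds change? C7-C2 forms and C3-C6 forms, and the reacting atoms make a ring of six atoms at the transition state. C5-C1 rises to a double bond, while C1-C3 drops to a single bond, C7-C5 drops to a single bond and C2-C6 drops to a single bond. All six members share this list.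

What differs, and where does it sit? The dienes are `[CH2:7]=[CH:5]/[CH:1]=[CH:3]/Cl`, `[CH2:7]=[CH:5]/[CH:1]=[CH:3]/C#N`, `[CH2:7]=[CH:5]/[CH:1]=[CH:3]/C`, `[CH2:7]=[CH:5]/[CH:1]=[CH:3]/OC`, `[CH2:7]=[CH:5]/[CH:1]=[CH:3]/SC` and `[CH2:7]=[CH:5]/[CH:1]=[CH:3]/OC(C)=O`, in the order of the groups above. The group stands directly on a reacting atom: C3 is one end of the new bond C3-C6, and C6 carries the ester group. C7 and C2, at the other new bond, are methylene ends in every member. The atom that joins the group to C3 sorts the members as drawn: oxygen in the methoxy and acetoxy members, sulfur in the methylthio member, carbon in the methyl and cyano members, and chlorine itself in the chloro member.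

Three things are open. How high is each barrier? How do the two new bonds stand at the transition state? Does any other quantity change along with the barrier from member to member?

Energies need a common footing: the level is ωB97M-V/def2-TZVP//B3LYP-D3(BJ)/def2-SVP in the gas phase and the energies are given in electronic energy, unless something else is named; a barrier is counted from the separated molecules. How high, then, is each climb? In rising order of the barrier in electronic energy above the separated molecules at ωB97M-V/def2-TZVP//B3LYP-D3(BJ)/def2-SVP in the gas phase: the acetoxy member, 13.4 kcal/mol; the methylthio member, 14.8 kcal/mol; the methoxy member, 16.1 kcal/mol, and the methyl member, 16.2 kcal/mol, and the cyano member, 16.5 kcal/mol, and the chloro member, 16.8 kcal/mol, about the same. All six barriers lie within a range of 3.4 kcal/mol between the lowest and the highest value of the barrier in electronic energy above the separated molecules at ωB97M-V/def2-TZVP//B3LYP-D3(BJ)/def2-SVP in the gas phase in the series.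

Does the saddle point treat the two new bonds alike? Two members with different linking atoms can serve here. C3-C6 at the transition state of the acetoxy member, 2.49 Å, is longer than C7-C2, 2.08 Å, and C7-C2 at the transition state of the methylthio member, 2.01 Å, is shorter than C3-C6, 2.59 Å. Does the distance beside the varied group stay put across all six? In rising order of the length of C3-C6 at the transition state: the acetoxy member, 2.49 Å, and the chloro member, 2.49 Å, and the methyl member, 2.50 Å, and the cyano member, 2.51 Å, about the same; the methoxy member, 2.56 Å, and the methylthio member, 2.59 Å, about the same.

Bond change needs one more definition: the bond orders are of Wiberg's kind, in the IAO basis, at B3LYP-D3(BJ)/def2-SVP. How far along is the reaction at that point? The transition state is early in all six members; the two forming bonds have made 34% of their change in bond order on average at the transition state of the acetoxy member. How evenly do the two new bonds change? In rising order of the synchronicity at the transition state: the methoxy member, 0.59, and the methylthio member, 0.59, about the same; the acetoxy member, 0.68, and the chloro member, 0.70, and the cyano member, 0.70, and the methyl member, 0.71, about the same.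

Now the reaction energies. In rising order of the reaction energy in electronic energy between the separate, relaxed molecules of the two sides at ωB97M-V/def2-TZVP//B3LYP-D3(BJ)/def2-SVP in the gas phase: the acetoxy member, -48.1 kcal/mol, and the chloro member, -47.9 kcal/mol, about the same; the methylthio member, -45.9 kcal/mol, and the methyl member, -44.9 kcal/mol, about the same; the cyano member, -43.8 kcal/mol; the methoxy member, -42.1 kcal/mol.

Does the reaction energy go along with the barrier here?

Among the six members, in six of the seven pairs that differ in both, the lower barrier in electronic energy above the separated molecules at ωB97M-V/def2-TZVP//B3LYP-D3(BJ)/def2-SVP in the gas phase goes with the lower reaction energy between the separate, relaxed molecules of the two sides, in the other one with the higher; in two further pairs the barrier differs though the reaction energy does not.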